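In `C=CC[N:1]=[N+:6]=[N-:9].C[C:7]1=[CH:8]C1>>C=CC[N:1]1[N:6]=[N:9][C@H:8]2C[C@@:7]12C`, which bonds have to be made and which broken among N1, N6, N9, C7 and C8?

As drawn, from left to right, this step is a 1,3-dipolar cycloaddition of an azide to an alkene.

Two bonds form: N1-C7 and N9-C8. N1-N6 drops to a single bond, and C7-C8 drops to a single bond. The drawing marks no bond that breaks.

Which molecules bring these atoms? The first is allyl azide, with a chain of three nitrogens, N1, N6 and N9. N6 carries the formal positive charge, N9 the formal negative charge, and N1 bears the allyl group. The second is a cyclopropene: C7, C8 and a methylene carbon make a three-membered ring, with the double bond between C7 and C8. C7 bears a methyl group, and C8 bears one hydrogen.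

What stands at the reacting atoms in the product? N1, N6, N9, C8 and C7 make a five-membered ring, which shares C7 and C8 with the three-membered ring. A double bond joins N6 and N9, and the drawn product has no formal charges. C7 has four neighbours: N1, C8, the methyl carbon and the methylene carbon. C8 has N9, C7, the methylene carbon and its hydrogen.

The barriers told here are electronic energies, all at B3LYP-D3(BJ)/def2-SVP; every structure stays as optimised in the gas phase; a solvent model changes the energy alone; barriers are heights above the separated molecules.

This step's barrier stands at 10.7 kcal/mol in a conductor-like polarizable continuum model of acetonitrile and at 10.2 kcal/mol in the SMD (solvation model based on density) continuum model of acetonitrile: a change of -0.5 kcal/mol.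

Taking the 647 counted steps of the class together, the shifts centre on a median of -1.4 kcal/mol, with eight of ten inside -1.7 kcal/mol to -1.0 kcal/mol; this step is one of the counted; it lies above that span.

When a further step of the class is taken up, the barrier in the conductor-like model of acetonitrile less 1.4 kcal/mol serves as the estimate of the one in the SMD model of acetonitrile; the margin on that is 0.4 kcal/mol, the span's greatest distance from the median; the margin tells how well the one model's barrier can stand in for the other's, nothing on either model's accuracy.

Taking this step as the case, 10.7 kcal/mol less 1.4 kcal/mol is 9.3 kcal/mol; computed in the SMD model of acetonitrile, the barrier is 10.2 kcal/mol; the two lie 0.9 kcal/mol apart, outside the margin; the barrier in the conductor-like model of acetonitrile, left as it is, lies 0.5 kcal/mol from the value computed in the SMD model of acetonitrile: nearer than the rule's estimate.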